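Look at the open chain `C/[CH:2]=[C:6](/O)[C:3](O)=[C:4](N)N` with me, and read what hangs on the reacting atoms. C2 carries a methyl group and one hydrogen. C6, its neighbour, carries a hydroxyl group. C3 carries a hydroxyl group as well, and C4, the other end of the chain, carries two amino groups. The four carbons are drawn as two double bonds joined through one single bond.

What has to happen to reach `C[C@@H:2]1[C:4](N)(N)[C:3](O)=[C:6]1O`? The two chain ends must meet: C4-C2 forms. In the same step C3-C4 drops to a single bond, C6-C2 drops to a single bond, and C3-C6 rises to a double bond. You end with a four-membered carbon ring in which C4 keeps both amino groups and C2 keeps its methyl group. At the saddle point the reacting atoms C2, C6, C3 and C4 form a ring of four atoms.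

The saddle point and the minima on both sides of it were optimised at B3LYP-D3(BJ)/def2-SVP in the gas phase; every other level you will hear about is a single point on those geometries. Now you need a convention for the energies, and here it is: energies are given in electronic energy at B3LYP-D3(BJ)/def2-SVP in the gas phase, unless something else is named, and a barrier is counted from the minimum at the reactant end of the path.

Two questions are open. How high is the climb to this closing ring? And how much does that answer move when you change the level?

Take the shifts one level at a time, beginning with the level closest in name to the geometry's own. Set against B3LYP-D3(BJ)/def2-SVP, B3LYP/def2-SVP//B3LYP-D3(BJ)/def2-SVP moves the barrier, counted from the minimum at the reactant end of the path, by 0.5 kcal/mol, which counts as about the same, both in electronic energy in the gas phase. What does the next level do? Set against B3LYP-D3(BJ)/def2-SVP, M06-2X/def2-TZVP//B3LYP-D3(BJ)/def2-SVP raises the barrier, counted from the minimum at the reactant end of the path, by 2.8 kcal/mol, both in electronic energy in the gas phase. One level remains. Set against B3LYP-D3(BJ)/def2-SVP, ωB97M-V/def2-TZVP//B3LYP-D3(BJ)/def2-SVP moves the barrier, counted from the minimum at the reactant end of the path, by 0.9 kcal/mol, which counts as about the same, both in electronic energy in the gas phase.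

With the shifts in hand, you can hear the barriers themselves, in the same order of levels. According to the calculation, with the saddle point and the minima on both sides kept as optimised at B3LYP-D3(BJ)/def2-SVP, the barrier in electronic energy above the minimum at the reactant end of the path in the gas phase comes to 43.6 kcal/mol at B3LYP-D3(BJ)/def2-SVP, 44.1 kcal/mol at B3LYP/def2-SVP, 46.4 kcal/mol at M06-2X/def2-TZVP and 44.6 kcal/mol at ωB97M-V/def2-TZVP.

And where does the path end, relative to its start? At the geometry's own level the calculation gives a 20.5 kcal/mol reaction energy in electronic energy between the minima at the two ends of the path at B3LYP-D3(BJ)/def2-SVP in the gas phase. The single point that comes next gives a 20.2 kcal/mol reaction energy in electronic energy between the minima at the two ends of the path at B3LYP/def2-SVP//B3LYP-D3(BJ)/def2-SVP in the gas phase. Then the calculation gives a 17.1 kcal/mol reaction energy in electronic energy between the minima at the two ends of the path at M06-2X/def2-TZVP//B3LYP-D3(BJ)/def2-SVP in the gas phase. For the remaining level it gives a 14.7 kcal/mol reaction energy in electronic energy between the minima at the two ends of the path at ωB97M-V/def2-TZVP//B3LYP-D3(BJ)/def2-SVP in the gas phase.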